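Start with what you can read off the drawing, the groups on and next to the reacting atoms: `CC(=O)N(C)[C:3]1=[C:10](C(F)(F)F)[O:6][C:1](=[O:2])[C:8]1=[O:9]>>CC(=O)N(C)[C:3]([C:10](C(F)(F)F)=[O:6])=[C:8]=[O:9].[C-:1]#[O+:2]`. The step drawn here, read from left to right, is a loss of carbon monoxide from a furan-2,3-dione to an alpha-oxoketene.

What do you see on the left? You see a five-membered ring made of C3, C10, O6, C1 and C8, with O6 as its one oxygen. C3 carries a nitrogen outside the ring, and that nitrogen bears a methyl group and an acetyl group. C10 carries the trifluoromethyl group and is bonded to O6. C3 and C10 share the double bond of the ring. C1 and C8 are both carbonyl carbons, with O2 double-bonded to C1 and O9 double-bonded to C8, and these two carbons are bonded directly to each other. What else sits on C1? Nothing: its neighbours are O6, C8 and O2.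

Which bonds have to go? Two bonds break, O6-C1 and C1-C8, and both of them belong to C1. The ring is open, and C1 and O2 stand apart as a molecule of their own, with C1-O2 as the triple bond of carbon monoxide. How many molecules are on the right, then? Two. In the larger one, O6-C10 rises to a double bond, and C10 is a ketone carbon bearing the trifluoromethyl group. C8-C3 rises to a double bond and C3-C10 drops to a single bond, so C3 bears the nitrogen, the ketone carbon and the ketene unit of C8 and O9. The methyl, acetyl and trifluoromethyl groups stand unchanged on both sides of the arrow.

Both barriers count from the reactant at its lowest located minimum, at B3LYP-D3(BJ)/def2-SVP in the gas phase, with geometries and harmonic frequencies of that level; in this class one molecule passes through the saddle point. The energy that vibrations keep at absolute zero, the zero-point energy, differs between starting point and saddle point: that difference is added. The barrier goes from 26.8 kcal/mol in electronic energy to 24.0 kcal/mol with zero-point energy: by -2.8 kcal/mol. Four in five of 313 counted reactions of the class show a correction from -3.0 kcal/mol to -2.5 kcal/mol, median -2.8 kcal/mol. Among these reactions a correction of -2.8 kcal/mol brought the electronic barrier to the one with zero-point energy, within a margin of 0.3 kcal/mol, in at least four cases in five. 26.8 kcal/mol less 2.8 kcal/mol leaves 24.0 kcal/mol; computed: 24.0 kcal/mol; the gap, 0.0 kcal/mol, lies inside the margin.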